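`CC(=O)[N-:8]/[N+:3](C)=[N:6]/C.C[Se][CH:7]=[CH2:1]`

Five atoms make up the ring in which the bonds change, N8, N3, N6, C1 and C7, and the reaction as drawn is `CC(=O)[N-:8]/[N+:3](C)=[N:6]/C.C[Se][CH:7]=[CH2:1]>>C[Se][C@@H:7]1[N:8](C(C)=O)[N:3](C)[N:6](C)[CH2:1]1`.

As drawn, from left to right, this step is a 1,3-dipolar cycloaddition of an azimine to an alkene.

Start with what each atom brings to that ring. The three nitrogens form a chain with N3 in the middle. N3 carries a methyl group and the formal positive charge. N6, at one terminus, carries the second methyl group and is drawn double-bonded to N3. N8, at the other terminus, carries the acetyl group and the formal negative charge. In the other molecule, C7 carries the methylseleno group through its selenium, and C1 is the bare methylene end of the double bond.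

The drawing also tells which bonds must change. Two bonds form: N6-C1 and N8-C7. These tie the termini of the chain to the two carbons, so a ring closes. N6-N3 drops to a single bond, and C1-C7 drops to a single bond. In the ring as drawn, N3 and N8 carry no formal charge, and C7 is a stereocentre bearing the methylseleno group. The path in the calculation is the endo one, with methylseleno as the reference group.

Two conventions hold for all that comes next. Bond orders are Wiberg bond orders in the IAO basis. Also, unless something else is named, an energy here is an electronic energy at B3LYP-D3(BJ)/def2-SVP in the gas phase, and a barrier is counted from the complex of the two partners.

Where does the transition state lie as the bonds change? The transition state comes at 46% of the stretch of the path in which the bonds change. Judged by how far the bond changes have come, the transition state is early.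

How long are N6-C1 and N8-C7 at that saddle point, and what bond orders do they carry? 46% into the stretch of the path in which the bonds change, the electronic energy at B3LYP-D3(BJ)/def2-SVP in the gas phase stands at 12.1 kcal/mol above the complex of the two partners; N6-C1 is 2.09 Å long (bond order 0.41), N8-C7 is 2.22 Å long (0.31).

How high does the saddle point stand? The calculation gives a barrier of 12.1 kcal/mol in electronic energy above the complex of the two partners at B3LYP-D3(BJ)/def2-SVP in the gas phase. Beside it stands a barrier of 15.9 kcal/mol in electronic energy above the complex of the two partners at ωB97M-V/def2-TZVP//B3LYP-D3(BJ)/def2-SVP in the gas phase. The path has a single stage.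

Past the saddle point, how long are N6-C1 and N8-C7, and what bond orders have they reached? 97% into the stretch of the path in which the bonds change, the electronic energy at B3LYP-D3(BJ)/def2-SVP in the gas phase stands at 21.9 kcal/mol below the complex of the two partners; N6-C1 is 1.53 Å long (bond order 0.96), N8-C7 is 1.62 Å long (0.88). The point at 97% of that stretch is not the path's end: its energy stands 12.9 kcal/mol above the minimum at the product end of the path. The step comes with a -34.8 kcal/mol reaction energy in electronic energy between the minima at the two ends of the path at B3LYP-D3(BJ)/def2-SVP in the gas phase.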